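`C[N+:1](C)([O-:8])[CH2:2][C:6]#[C:3]c1cccc([N+](=O)[O-])c1`

Both reactions share one reacting skeleton: a positively charged nitrogen, N1, carries two methyl groups and the negatively charged oxygen O8, and it is joined through the methylene carbon C2 to the carbon-carbon triple bond C3-C6. For the 3-nitrophenyl member the step is drawn as `C[N+:1](C)([O-:8])[CH2:2][C:6]#[C:3]c1cccc([N+](=O)[O-])c1>>C[N:1](C)[O:8][C:3](c1cccc([N+](=O)[O-])c1)=[C:6]=[CH2:2]`, and for the cyclopentyl member as `C[N+:1](C)([O-:8])[CH2:2][C:6]#[C:3]C1CCCC1>>C[N:1](C)[O:8][C:3](C1CCCC1)=[C:6]=[CH2:2]`. Reading across the arrow, C3-O8 forms and C2-N1 breaks in the same step. C6-C2 rises to a double bond, while C3-C6, drawn triple on the left, is drawn double on the right. The product carries a terminal methylene at the end of two cumulated double bonds, and O8 now links N1 to C3.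

The two reactions differ only in the group on C3. The 3-nitrophenyl group is a benzene ring with a nitro group meta to its point of attachment; the cyclopentyl group is a saturated ring of five carbons. The varied group is therefore bonded directly to an atom that gains a bond, the carbon that receives O8, and it touches none of N1, O8 or C2. What does this exchange do to the barrier? Does the saddle point distribute the bond changes in the same way in each member? Where does each step end?

The energies come first. Unless something else is named, barriers are counted from the reactant at its lowest located minimum and given in electronic energy, in the gas phase, at ωB97M-V/def2-TZVP//B3LYP-D3(BJ)/def2-SVP. In the calculation, from the cyclopentyl member to the 3-nitrophenyl member the barrier in electronic energy above the reactant at its lowest located minimum at ωB97M-V/def2-TZVP//B3LYP-D3(BJ)/def2-SVP in the gas phase goes down by 1.8 kcal/mol, from 22.5 kcal/mol to 20.7 kcal/mol.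

The group stands on C3. The bond to ask about next is C3-O8, and its partner in the comparison is C2-N1 at the other end of the reacting chain. How far has the new bond come, set against the old one? The bond orders are of Wiberg's kind, in the IAO basis and the charges are IAO charges, at B3LYP-D3(BJ)/def2-SVP. For the saturated ring, at the transition state of the cyclopentyl member, C3-O8 is less advanced than C2-N1. On the other side of the pair, at the transition state of the 3-nitrophenyl member, C3-O8 is less advanced than C2-N1.

Where on the path does the saddle point lie? The transition state is early in both members.

What about overall progress, the charges on the reacting atoms and the evenness of the bond changes? The two members are about the same in the mean share of their change in bond order that the two forming and breaking bonds have made, the charge on C3, the charge on C2, the charge on N1, the charge on O8 and the synchronicity, all at the transition state.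

The path then runs on to the products, each with its new C3-O8 bond and its cumulated carbons. At that end of the step, the reaction energy in electronic energy between the reactant and the product, each at its lowest located minimum at ωB97M-V/def2-TZVP//B3LYP-D3(BJ)/def2-SVP in the gas phase for the 3-nitrophenyl member, -14.9 kcal/mol, is lower than that for the cyclopentyl member, -13.4 kcal/mol.

The last comparison returns to the barrier. The barrier in electronic energy above the reactant at its lowest located minimum at B3LYP-D3(BJ)/def2-SVP in the gas phase for the 3-nitrophenyl member, 11.1 kcal/mol, is lower than that for the cyclopentyl member, 13.1 kcal/mol.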